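Student: What changes between the two sides of this step, and what margin do I keep on a further step of its class?

Tutor: On the left of `CO[C:9](=[O:7])[N-:5][N+:4]#[C:3]c1ccc(Br)cc1>>CO[c:9]1[o:7][c:3](-c2ccc(Br)cc2)[n:4][n:5]1`, C3 bears a phenyl ring with bromine para to it, and C9 bears a methoxy group and the carbonyl oxygen O7. As drawn, from left to right, this step is a ring closure of an N-acyl nitrile imine to a 1,3,4-oxadiazole. The ring closes through the carbonyl oxygen of the alkoxycarbonyl group on nitrogen, not through that group's alkoxy oxygen. The reactant is an open chain. In it, C3 is triply bonded to N4, which has a formal positive charge, and N4 is bonded to N5, which has a formal negative charge and is also bonded to C9. O7 has C9 as its single partner, and C3 has two partners, N4 and a carbon of the aryl ring. The product carries no formal charge and holds a ring of five atoms. That ring runs from O7 through C3, N4, N5 and C9 and back to O7. C3-O7 is the one new bond, and no bond breaks. O7 now has two partners, C9 and C3, and C3 has three, with the aryl carbon and N4 beside O7. In the drawing, C9-O7 drops to a single bond and N5-C9 rises to a double bond. C3-N4 goes from a triple bond to a double bond.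

Electronic energies in the gas phase are used throughout; a reaction energy is the difference between the reactant and the product, each at its lowest located minimum; one set of geometries, optimised at B3LYP-D3(BJ)/def2-SVP, serves both levels. The reaction energy of this step is -28.2 kcal/mol at M06-2X/def2-TZVP, -31.4 kcal/mol at ωB97M-V/def2-TZVP; the shift is -3.2 kcal/mol. Among the 134 steps counted for this class, shifts run from -3.6 kcal/mol to -3.1 kcal/mol in eight cases of ten, with a median of -3.3 kcal/mol; this step is among those counted and lies inside that span. As to a further step of the class, the reaction energy at ωB97M-V/def2-TZVP is estimated as the one at M06-2X/def2-TZVP less 3.3 kcal/mol, allowing 0.3 kcal/mol, as far as that span reaches from the median; that margin is on the change of level alone. This step by the rule: -28.2 kcal/mol less 3.3 kcal/mol comes to -31.5 kcal/mol; the calculation at ωB97M-V/def2-TZVP has -31.4 kcal/mol; 0.1 kcal/mol apart, inside the margin.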